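In `C[C:4]#[N+:5][CH-:3][C:8](C(F)F)=[CH2:2]>>C[C:4]1=[N:5][CH:3]=[C:8](C(F)F)[CH2:2]1`, a methyl group stands on C4 and a difluoromethyl group on C8, and C2 is a methylene end beside C8.

The step drawn here, read from left to right, is a 1,5-electrocyclisation of a C-vinyl nitrile ylide.

What is the molecule on the left? It is an open chain with a triple bond between C4 and N5 and a double bond between C8 and C2. It bears a positive formal charge on N5 and a negative formal charge on C3, which carries one hydrogen.

What is the molecule on the right? It is a neutral five-membered ring of one nitrogen and four carbons.

Which bonds are new, and which are gone? One bond forms, C4-C2, and it closes the ring. Nothing is cut from the chain. C8-C2 drops to a single bond, and C3-C8 rises to a double bond. C4-N5 is drawn as a double bond on the right.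

What becomes of the formal charges? Neither N5 nor C3 bears one on the right.

Both reaction energies are taken between the reactant and the product, each at its lowest located minimum, the reactant side's energy being taken off the product side's; everything here is at B3LYP-D3(BJ)/def2-SVP in the gas phase, the geometries and harmonic frequencies too; the class is one in which one molecule becomes another.

A correction of +2.1 kcal/mol leads from this step's reaction energy of -42.4 kcal/mol in electronic energy to -40.3 kcal/mol with zero-point energy.

The correction is a change in zero-point energy, the energy that every vibration keeps even at absolute zero: no molecule is gained or lost here, so the correction reflects stiffer or softer vibrations, not more or fewer of them.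

Over all 14,077 computed steps in which one molecule becomes another, whatever their class, none larger than 26 non-hydrogen atoms, the corrections centre on a median of 0.0 kcal/mol, with four in five between -0.9 kcal/mol and +1.8 kcal/mol; where no class is known, nothing is added to the electronic reaction energy; keep a margin of 1.8 kcal/mol.

Within the class, over 99 counted steps, the correction has its median at +1.9 kcal/mol; +1.6 kcal/mol to +2.1 kcal/mol holds four of five; the step told here stands at the upper end of that range.

The class's rule gives a further step's reaction energy with zero-point energy as its electronic reaction energy plus 1.9 kcal/mol, give or take 0.3 kcal/mol (how far that range reaches from its median); neither margin says how accurate a reaction energy is at this level: each measures the spread of the correction.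

On this step the coarser rule adds nothing: -42.4 kcal/mol against -40.3 kcal/mol computed, 2.1 kcal/mol apart, outside the coarser rule's margin of 1.8 kcal/mol.

By the class's median, -42.4 kcal/mol plus 1.9 kcal/mol, the estimate for this step is -40.5 kcal/mol: a gap of 0.2 kcal/mol to the computed -40.3 kcal/mol, inside the class's margin of 0.3 kcal/mol; on this step the class's rule is the closer of the two. On the same geometries the more reliable ωB97M-V/def2-TZVP gives this step an electronic reaction energy of -52.2 kcal/mol.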